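Start with the azide `N#CC[N:6]=[N+:5]=[N-:8]`. Its substituted nitrogen N6 carries a methylene group that ends in a cyano group, N5 stands in the middle of the chain of three nitrogens, and N8 is the terminal nitrogen with no substituent. In the alkyne `C[C:4]#[C:7]C#N` the triple bond joins C4, which carries a methyl group, to C7, which carries a cyano group.

Which bonds can form? Both ends of the nitrogen chain must bond to the alkyne, so a five-membered ring closes, with three nitrogens in a row and two carbons. The two alkyne carbons can meet the two chain ends in two ways. On the path named cyano-bearing carbon at terminal nitrogen, N6-C4 and N8-C7 form: `N#CC[N:6]=[N+:5]=[N-:8].C[C:4]#[C:7]C#N>>C[c:4]1[n:6](CC#N)[n:5][n:8][c:7]1C#N`. On the path named cyano-bearing carbon at substituted nitrogen, N6-C7 and N8-C4 form: `N#CC[N:6]=[N+:5]=[N-:8].C[C:4]#[C:7]C#N>>C[c:4]1[n:8][n:5][n:6](CC#N)[c:7]1C#N`. In `Cc1c(C#N)nnn1CC#N` the ring nitrogen with the side chain is bonded to the methyl-bearing carbon, and in `Cc1nnn(CC#N)c1C#N` it is bonded to the cyano-bearing carbon.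

How far has each new bond come at its transition state? Charges are IAO charges and bond orders are Wiberg bond orders in the IAO basis, at B3LYP-D3(BJ)/def2-SVP. For the path with the cyano-bearing carbon at terminal nitrogen, the calculation finds that N6-C4 has made 24% of its change in bond order at the transition state of the cyano-bearing carbon at terminal nitrogen path, and that N8-C7 has made 20% of its change in bond order. Put side by side, at the transition state of the cyano-bearing carbon at terminal nitrogen path, N6-C4 and N8-C7 are about equally far along. Turning to the path with the cyano-bearing carbon at substituted nitrogen, N6-C7 has made 21% of its change in bond order at the transition state of the cyano-bearing carbon at substituted nitrogen path, and N8-C4 has made 24% of its change in bond order. Here too the two bonds can be set side by side: at the transition state of the cyano-bearing carbon at substituted nitrogen path, N8-C4 and N6-C7 are about equally far along.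

Where do these saddle points stand along their paths? The transition state is early in both paths.

How high does each transition state stand? Energies are given in electronic energy at ωB97M-V/def2-TZVP//B3LYP-D3(BJ)/def2-SVP in the gas phase, unless something else is named, and a barrier is counted from the separated molecules. The computed pair of barriers comes out like this: from the cyano-bearing carbon at substituted nitrogen path to the cyano-bearing carbon at terminal nitrogen path the barrier in electronic energy above the separated molecules at ωB97M-V/def2-TZVP//B3LYP-D3(BJ)/def2-SVP in the gas phase goes up by 1.5 kcal/mol, from 18.9 kcal/mol to 20.4 kcal/mol. On that gap, the cyano-bearing carbon at substituted nitrogen path is favoured over the cyano-bearing carbon at terminal nitrogen path, of the paths computed.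

What of the other method named above? In the calculation, the barrier in electronic energy above the separated molecules at B3LYP-D3(BJ)/def2-SVP in the gas phase on the cyano-bearing carbon at substituted nitrogen path, 13.8 kcal/mol, is lower than that on the cyano-bearing carbon at terminal nitrogen path, 15.6 kcal/mol.

And what of the two products? Each keeps its methyl group and both cyano groups, and the ring differs in where they are attached. For the energy of the whole reaction, the calculation has this comparison: the reaction energy in electronic energy between the separate, relaxed molecules of the two sides at ωB97M-V/def2-TZVP//B3LYP-D3(BJ)/def2-SVP in the gas phase on the cyano-bearing carbon at terminal nitrogen path, -71.9 kcal/mol, is lower than that on the cyano-bearing carbon at substituted nitrogen path, -69.3 kcal/mol.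

What sets the two transition states apart in charge? Begin with the substituted nitrogen, N6, which carries the side chain on both paths: the charge on N6 at the transition state of the cyano-bearing carbon at substituted nitrogen path, -0.19 e, and that at the transition state of the cyano-bearing carbon at terminal nitrogen path, -0.20 e, are about the same.

Next come the two alkyne carbons. The calculation assigns a charge of -0.09 e on C7 at the transition state of the cyano-bearing carbon at substituted nitrogen path, beside a charge of 0.04 e on C4. Across the fork, the same two carbons carry a charge of 0.06 e on C4 at the transition state of the cyano-bearing carbon at terminal nitrogen path, beside a charge of -0.12 e on C7.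

That leaves the terminal nitrogen, the atom at the other end of the chain. In the calculation, the charge on N8 at the transition state of the cyano-bearing carbon at terminal nitrogen path, -0.09 e, is more positive than that at the transition state of the cyano-bearing carbon at substituted nitrogen path, -0.13 e.

Does the charge on N8 at the transition state go along with the barrier?

In this pair the lower barrier in electronic energy above the separated molecules at ωB97M-V/def2-TZVP//B3LYP-D3(BJ)/def2-SVP in the gas phase goes with the more negative charge on N8 at the transition state.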